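`CC[C:1](C)=[C:5]=O.FC(F)[CH:2]=[O:9]`

Every member joins one aldehyde, `[O:9]=[CH:2]C(F)F`, to a ketene. The aldehyde carbon C2 carries a hydrogen and a difluoromethyl group, and its oxygen is O9. In each ketene the central carbon C5 is bonded to C1 and to its own oxygen, and C1 carries a methyl group and one other group. That group is all that varies: ethyl in `CC[C:1](C)=[C:5]=O`, isopropyl in `CC(=C=O)C(C)C`, fluoro in `CC(F)=C=O` and methoxy in `COC(C)=C=O`.

Which bonds change? Two bonds form, C1-C2 and C5-O9. C1-C5 drops to a single bond, and C2-O9 drops to a single bond. For the ethyl member the whole change is `CC[C:1](C)=[C:5]=O.FC(F)[CH:2]=[O:9]>>CC[C@@:1]1(C)[C:5](=O)[O:9][C@H:2]1C(F)F`. The product `CC[C@@:1]1(C)[C:5](=O)[O:9][C@H:2]1C(F)F` holds a four-membered ring with one ring oxygen. The varied group stands on C1, which is one end of the new C1-C2 bond and a neighbour of C5.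

How do the members group as drawn? The ethyl and isopropyl members attach C1 to a carbon of the varied group, and that carbon bears one methyl group in ethyl and two in isopropyl. The fluoro and methoxy members attach C1 to a heteroatom, fluorine in one and oxygen in the other.

Which member should have the lowest barrier? The forecaster reasoned that fluorine on C1 would withdraw electrons through the bonds and make C5 a better acceptor for O9, so the fluoro member should have the lowest barrier. The forecaster argued that a methoxy group would donate through its lone pair and help C1-C2 form, so the methoxy member should come second. An ethyl group should neither withdraw nor donate strongly, and the ethyl member should come third. The forecaster reasoned that branching next to C1 would hinder the approach of the aldehyde, so the isopropyl member should have the highest barrier.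

How high are the barriers? One convention comes before the energies: unless something else is named, an energy here is an electronic energy at ωB97M-V/def2-TZVP on geometries from B3LYP-D3(BJ)/def2-SVP in the gas phase, and a barrier is counted from the separated molecules. The blind forecast that the barriers would rise in the order the fluoro member, the methoxy member, the ethyl member and the isopropyl member holds as far as the calculation tells them apart: in rising order of the barrier in electronic energy above the separated molecules at ωB97M-V/def2-TZVP//B3LYP-D3(BJ)/def2-SVP in the gas phase: the methoxy member, 19.7 kcal/mol, and the ethyl member, 20.5 kcal/mol, and the fluoro member, 20.5 kcal/mol, about the same; the isopropyl member, 22.4 kcal/mol. The calculation shows a range of 2.7 kcal/mol between the lowest and the highest value of the barrier in electronic energy above the separated molecules at ωB97M-V/def2-TZVP//B3LYP-D3(BJ)/def2-SVP in the gas phase in the series. Beside it stands a range of 5.1 kcal/mol between the lowest and the highest value of the barrier in electronic energy above the separated molecules at B3LYP-D3(BJ)/def2-SVP in the gas phase in the series.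

Does the reaction energy change from member to member along with the barrier? In rising order of the reaction energy in electronic energy between the separate, relaxed molecules of the two sides at ωB97M-V/def2-TZVP//B3LYP-D3(BJ)/def2-SVP in the gas phase: the fluoro member, -50.1 kcal/mol; the methoxy member, -47.9 kcal/mol; the ethyl member, -40.4 kcal/mol; the isopropyl member, -38.4 kcal/mol.

How far have the bonds come at the transition state? The measures need naming here: charges are IAO charges and bond orders are Wiberg bond orders in the IAO basis, at B3LYP-D3(BJ)/def2-SVP. The transition state is early in all four members. In rising order of the share of its change in bond order that C1-C2 has made at the transition state: the fluoro member, 25%; the methoxy member, 35%; the isopropyl member, 46%, and the ethyl member, 47%, about the same. The partner bond comes next. In rising order of the share of its change in bond order that C5-O9 has made at the transition state: the ethyl member, 20%, and the isopropyl member, 22%, and the methoxy member, 25%, about the same; the fluoro member, 42%. Its distance at the same point adds a length to those shares. In rising order of the length of C5-O9 at the transition state: the fluoro member, 1.77 Å; the methoxy member, 2.06 Å; the isopropyl member, 2.14 Å; the ethyl member, 2.18 Å. Within a single member the two new bonds can be set side by side: at the transition state of the ethyl member, C1-C2 is further along than C5-O9, and at the transition state of the isopropyl member, C1-C2 is further along than C5-O9.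

Where does the charge sit at the transition state? Begin with the carbon that bears the varied group: in rising order of the charge on C1 at the transition state: the isopropyl member, -0.10 e, and the ethyl member, -0.09 e, about the same; the methoxy member, 0.11 e; the fluoro member, 0.15 e. Its neighbour comes next: in rising order of the charge on C5 at the transition state: the fluoro member, 0.40 e, and the methoxy member, 0.41 e, about the same; the ethyl member, 0.51 e, and the isopropyl member, 0.51 e, about the same. The aldehyde oxygen then has its turn: in rising order of the charge on O9 at the transition state: the ethyl member, -0.55 e, and the isopropyl member, -0.54 e, about the same; the methoxy member, -0.49 e; the fluoro member, -0.34 e. For the aldehyde carbon the calculation gives 0.17 e on C2 at the transition state of the isopropyl member and 0.18 e on C2 at the transition state of the ethyl member. The remaining two members have 0.18 e on C2 at the transition state of the methoxy member and 0.19 e on C2 at the transition state of the fluoro member.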